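`C[C@H:1]1[CH-:9][C:3](=[CH2:2])[N@H+:7]1O`

Groups as drawn, for later me: C1 carries a methyl group and one hydrogen, N7 carries a hydroxy group and one hydrogen, and C3, bonded to N7, carries the exocyclic methylene carbon C2; the reaction is `C[C@H:1]1[CH-:9][C:3](=[CH2:2])[N@H+:7]1O>>C/[CH:1]=[CH:9]/[C:3](=[CH2:2])[NH:7]O`. In this step, as in every member of its class, a carbon-nitrogen bond breaks and a carbon-carbon single bond becomes a double bond; the members are steps that start from one molecule, all from a public data set and recomputed here. Membership goes by the changing bonds and by which of them share an atom, not by what else the molecule bears; the largest member has 10 non-hydrogen atoms. The reactant, `[CH2:2]=[C:3]1[CH-:9][C@H:1](C)[N@@H+:7]1O`, is a four-membered ring of three carbons and one nitrogen. C9 stands between C1 and C3, bears one hydrogen and has the formal negative charge. N7 is bonded to C1, C3, oxygen and hydrogen and has the formal positive charge, which leaves the molecule neutral overall. C1 and N7 are both drawn as stereocentres. N7-C1 breaks, and that opens the ring. C9-C1 rises to a double bond. The product, `[CH2:2]=[C:3](/[CH:9]=[CH:1]/C)[NH:7]O`, is an open chain with no formal charges. Its new double bond is drawn trans, C1 now bearing the methyl group and one hydrogen, C9 bearing C3 and one hydrogen. N7 is left with C3, the hydroxy group and one hydrogen. Counted from the minimum at the reactant end of the path: electronic energies, gas phase, geometries from B3LYP-D3(BJ)/def2-SVP throughout. 12.4 kcal/mol at M06-2X/def2-TZVP, 12.2 kcal/mol at ωB97M-V/def2-TZVP: this step's barrier moves by -0.2 kcal/mol between the two. Of its class 87 steps are computed alike: for them that move has a median of -0.9 kcal/mol, and eight of ten lie between -1.5 kcal/mol and -0.3 kcal/mol: this step lies over the upper end of that span. The barrier at ωB97M-V/def2-TZVP of a next step computed alike is estimated by its barrier at M06-2X/def2-TZVP with the class's median added, give or take 0.6 kcal/mol: the sum lay that near in eight of ten or more of the steps counted. This step's own barriers, 12.4 kcal/mol at M06-2X/def2-TZVP and 12.2 kcal/mol at ωB97M-V/def2-TZVP, differ by 0.2 kcal/mol; adding the median gives 11.5 kcal/mol and leaves 0.7 kcal/mol: outside the allowance; here the barrier at M06-2X/def2-TZVP taken as it is lies nearer than the sum. This step is itself among the 87 steps counted.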